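How far along its path does the saddle point of this step lie, how does that position go with the reaction energy, inside the class of the step and from class to class, and does this step go with its class?

At the reactant end of the path, before any bond has started to change, the molecule is an open chain, and the reaction as drawn is `COc1cccc([C-:7]([CH:4]=[CH2:6])[N+:5]#[C:3]C)c1>>COc1cccc([C:7]2=[CH:4][CH2:6][C:3](C)=[N:5]2)c1`. As drawn, from left to right, this step is a 1,5-electrocyclisation of a C-vinyl nitrile ylide.

In the reactant, C7 carries the formal negative charge and its neighbour N5 the formal positive charge. C7 has three neighbours: N5, C4 and a benzene ring. That benzene ring bears a methoxy group meta to the point where C7 is attached. C4 bears one hydrogen and is doubly bonded to C6, the methylene end of the vinyl group. C6 carries two hydrogens and no other substituent. On the other side of N5, a triple bond leads to C3, and C3 carries a methyl group. Read along the backbone, the labelled atoms run C6, C4, C7, N5, C3, with C6 and C3 at the two ends.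

One bond forms in this step: C3-C6, which joins those two ends. No bond breaks as drawn. C4-C6 drops to a single bond. C7-C4 rises to a double bond. C3-N5 drops to a double bond. No hydrogen moves: C4 has one hydrogen on both sides of the arrow, C6 has two on both sides, and C7 and C3 have none.

The product `COc1cccc([C:7]2=[CH:4][CH2:6][C:3](C)=[N:5]2)c1` has a five-membered ring and carries no formal charges. Its ring atoms are C7, C4, C6, C3 and N5. C6 is now a methylene group between C4 and C3. C3 keeps its methyl group and is doubly bonded to N5. C7 keeps the benzene ring and is doubly bonded to C4.

As for what stands at the reacting atoms, of the two atoms joined, C3 bears the methyl group and C6 only its two hydrogens. The benzene ring stands on C7, the middle atom of the labelled chain, next to both C4 and N5. The methoxy group, the methyl group and the benzene ring appear unchanged on both sides of the arrow.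

Energies are electronic, at B3LYP-D3(BJ)/def2-SVP in the gas phase, counted from the minimum at the reactant end of the path; how far a bond has come means the share made of its change in Wiberg bond order between the path's two ends. The step has a barrier of 11.6 kcal/mol and a reaction energy of -42.7 kcal/mol. The saddle point has C3-C6 at 2.42 Å (bond order 0.31). The forming bond has come 25% of its way at the saddle point; the 66 steps of its class computed alike show a median of 25%, eight of ten between 24% and 25%: this step lies at the upper edge of that span, within a point of its end. Of these steps the half with a reaction energy of -42.9 kcal/mol or under has its saddle points at a median of 24%, the other half at 25%: within a point of each other: in this class the two halves do not part; this step is of the less downhill half. Three classes computed alike, in the order of their median reaction energies, each with that median and with the median of how far the bonds have come at its saddle points: this step's own class, 66 steps: -42.9 kcal/mol, 25%; 176 steps of the kind a 6 pi electrocyclic ring closure: -22.7 kcal/mol, 40%; 218 steps of the kind a [1,5]-sigmatropic shift of a silyl group around a cyclopentadiene ring: +1.8 kcal/mol, 51%. A next step of this step's class has one point to allow for around the class's median: eight of ten or more of its steps keep within that. This step's reaction energy is better taken from ωB97M-V/def2-TZVP, which on the same geometries gives -51.8 kcal/mol. At ωB97M-V/def2-TZVP the median reaction energy for this step's class would be about -51 kcal/mol in place of -42.9 kcal/mol.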